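Notes on one change in one reaction. Read the drawing before anything else: `CC[c:5]1o[cH:4][cH:9][cH:6]1.C1COC([CH:8]=[O:7])O1>>CC[C@:5]12O[C@H:4]([CH:9]=[CH:6]1)[C@H:8](C1OCCO1)[O:7]2` for the ethyl member, and `Br[c:5]1o[cH:4][cH:9][cH:6]1.C1COC([CH:8]=[O:7])O1>>Br[C@:5]12O[C@H:4]([CH:9]=[CH:6]1)[C@H:8](C1OCCO1)[O:7]2` for the bromo member. The furan ring of the ethyl member, `CC[c:5]1o[cH:4][cH:9][cH:6]1`, carries its ethyl group on C5. In the bromo member, `Br[c:5]1o[cH:4][cH:9][cH:6]1`, bromine stands on that same atom, and everything else is alike. The partner in both is `C1COC([CH:8]=[O:7])O1`, an aldehyde with C8 double-bonded to O7 and C8 joined to a five-membered dioxolane ring.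

Two bonds form, C4-C8 and C5-O7. C9-C6 rises to a double bond. C4-C9 drops to a single bond, C6-C5 drops to a single bond, and C8-O7 drops to a single bond. The varied group sits directly on C5, an atom that gains a bond. C4, at the other end of the furan, carries only a hydrogen.

Open for now: how high is the barrier with each group, what does each transition state look like, and where does each step end?

Energies come in here. Unless the sentence names something else, read every energy as electronic energy at ωB97M-V/def2-TZVP on geometries from B3LYP-D3(BJ)/def2-SVP in the gas phase and every barrier as measured from the separated molecules. On the barrier itself, going from the ethyl member to the bromo member raises the barrier in electronic energy above the separated molecules at ωB97M-V/def2-TZVP//B3LYP-D3(BJ)/def2-SVP in the gas phase by 2.8 kcal/mol, from 15.5 kcal/mol to 18.3 kcal/mol.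

Now the transition states, and one convention for them: the charges are IAO charges and the bond orders are of Wiberg's kind, in the IAO basis, at B3LYP-D3(BJ)/def2-SVP. For each member the reacting atoms form a ring of six atoms at the transition state, endo.

The group sits on C5, and the bond that C5 gains is C5-O7. The question to put to each member is how that bond stands against C4-C8. C4-C8 is further along than C5-O7 at the transition state of the ethyl member. Turning to the bromo member, C4-C8 is further along than C5-O7 at the transition state of the bromo member. As for where on the path the saddle point falls, the transition state is central in both members.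

What about the lengths of the two new bonds and the charges on the atoms around them? The two members are about the same in the C4-C8 distance, the C5-O7 distance, the charge on C4, the charge on C8 and the charge on O7, all at the transition state.

C5 itself carries the group. What charge does it hold? The charge on C5 at the transition state of the ethyl member, 0.32 e, is more positive than that at the transition state of the bromo member, 0.21 e.

Where does the step end? The products are `CC[C@@:5]12[CH:6]=[CH:9][C@@H:4](O1)[C@H:8](C1OCCO1)[O:7]2` and `Br[C@@:5]12[CH:6]=[CH:9][C@@H:4](O1)[C@H:8](C1OCCO1)[O:7]2`, with C5 now bonded to the furan oxygen and to O7 beside its group. Between the two sides, the reaction energy in electronic energy between the separate, relaxed molecules of the two sides at ωB97M-V/def2-TZVP//B3LYP-D3(BJ)/def2-SVP in the gas phase for the ethyl member, -4.7 kcal/mol, and that for the bromo member, -4.0 kcal/mol, are about the same.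

One more look at the barriers, with the energies from the geometry step: the barrier in electronic energy above the separated molecules at B3LYP-D3(BJ)/def2-SVP in the gas phase for the bromo member, 15.3 kcal/mol, is higher than that for the ethyl member, 12.7 kcal/mol.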